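`CC[C:6](=[O:7])/[CH:5]=[C:2](/C)[O:3][C:9](C)=O`

An ethyl group sits on the carbonyl carbon C6 and a methyl group on the enol carbon C2 in the reaction `CC[C:6](=[O:7])/[CH:5]=[C:2](/C)[O:3][C:9](C)=O>>CC/[C:6]([O:7][C:9](C)=O)=[CH:5]/[C:2](C)=[O:3]`; C5, the carbon between them, bears one hydrogen. As drawn, from left to right, this step is a 1,5-shift of an acyl group between the two oxygens of an enol ester of a 1,3-dicarbonyl compound. The reactant has a ketone at one end of the three-carbon unit C6, C5, C2 and an enol ester at the other. C6 carries a double bond to O7, the ethyl group and C5. C2 carries a double bond to C5, the methyl group and O3. O3 is the ester oxygen: it links C2 to the acyl carbon C9, which bears a methyl group and a doubly bonded oxygen of its own, so the acyl group is an acetyl group. As drawn, the double bond between C5 and C2 has O3 and C6 on the same side, with the methyl group of C2 opposite C6. O3 and O7 stand at the two ends of the chain O7, C6, C5, C2, O3, and of these two oxygens C9 is bonded to O3 alone. The step changes six bonds. O7-C9 forms and O3-C9 breaks, so C9 exchanges one oxygen partner for the other and keeps its methyl group and carbonyl oxygen. Four bonds of the chain change their order in the same step: C6-C5 rises to a double bond, C2-O3 rises to a double bond, O7-C6 drops to a single bond and C5-C2 drops to a single bond. The product is an isomer of the reactant, with C2 now a ketone carbon bearing O3 and the methyl group, and C6 now an enol carbon bearing O7, the ethyl group and a double bond to C5, which keeps its hydrogen. As drawn, O7 and C2 stand on the same side of that new double bond. Both barriers count from the reactant at its lowest located minimum, at B3LYP-D3(BJ)/def2-SVP, with geometries and harmonic frequencies of that level, as an ideal gas at 298.15 K and 1 atm; in this class one molecule passes through the saddle point. From electronic to Gibbs free energy a barrier adds three changes: zero-point energy, thermal enthalpy, and entropy times minus the temperature. A correction of +0.3 kcal/mol leads from 13.0 kcal/mol in electronic energy to 13.3 kcal/mol in free energy. The entropy term alone comes to +1.1 kcal/mol: a single molecule keeps its translation and nearly all its rotation on the way to the saddle point. 213 reactions counted for the class: a median correction of +0.7 kcal/mol, four in five between -0.2 kcal/mol and +1.6 kcal/mol; here it lies inside that range. For a further reaction of the class: its electronic barrier plus 0.7 kcal/mol, margin 0.9 kcal/mol: enough in at least four of five counted reactions. Here: 13.0 kcal/mol plus 0.7 kcal/mol makes 13.7 kcal/mol, against 13.3 kcal/mol computed: 0.4 kcal/mol apart, inside the margin.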